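`FC(F)[C@@H:9]([CH:2]=[CH2:5])[O:8][C:3]#[N:6]`

Two bonds carry the change as drawn: N6-C5 forms and O8-C9 breaks. In the reactant `FC(F)[C@@H:9]([CH:2]=[CH2:5])[O:8][C:3]#[N:6]`, C9 holds the difluoromethyl group, the vinyl group made of C2 and C5, and the oxygen O8 of the cyanate group, whose carbon C3 is triply bonded to N6. In the product `FC(F)/[CH:9]=[CH:2]/[CH2:5][N:6]=[C:3]=[O:8]`, N6 sits on the former terminal methylene carbon C5 and the heteroatom chain has become an isocyanate group. The remaining four changes are read from the same two drawings. C3-O8 rises to a double bond. C9-C2 rises to a double bond. N6-C3 drops to a double bond, and C2-C5 drops to a single bond. The atoms involved are C9, C2, C5, N6, C3 and O8, and at the saddle point these reacting atoms form a ring of six atoms.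

The saddle point and the minima on both sides were optimised at B3LYP-D3(BJ)/def2-SVP, and every other level named below is a single point on those geometries. How high is the barrier at the level of the optimisation, and what does each of the other levels give for it? A convention comes before the energies: unless something else is named, an energy here is an electronic energy at B3LYP-D3(BJ)/def2-SVP in the gas phase, and a barrier is counted from the reactant at its lowest located minimum. The optimisation itself leads to a barrier in electronic energy above the reactant at its lowest located minimum at B3LYP-D3(BJ)/def2-SVP in the gas phase that comes to 14.4 kcal/mol. For the whole step the same calculation yields a reaction energy of -32.8 kcal/mol in electronic energy between the separate, relaxed molecules of the two sides at B3LYP-D3(BJ)/def2-SVP in the gas phase.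

The other basis sets come next. One single point gives a barrier in electronic energy above the reactant at its lowest located minimum at B3LYP-D3(BJ)/6-31G(d)//B3LYP-D3(BJ)/def2-SVP in the gas phase that comes to 13.1 kcal/mol. As for the shift, going from B3LYP-D3(BJ)/def2-SVP to B3LYP-D3(BJ)/6-31G(d)//B3LYP-D3(BJ)/def2-SVP, in electronic energy in the gas phase, lowers the barrier, counted from the reactant at its lowest located minimum, by 1.4 kcal/mol. A further single point gives a barrier in electronic energy above the reactant at its lowest located minimum at B3LYP-D3(BJ)/def2-TZVP//B3LYP-D3(BJ)/def2-SVP in the gas phase that comes to 12.2 kcal/mol. Here going from B3LYP-D3(BJ)/def2-SVP to B3LYP-D3(BJ)/def2-TZVP//B3LYP-D3(BJ)/def2-SVP, in electronic energy in the gas phase, lowers the barrier, counted from the reactant at its lowest located minimum, by 2.3 kcal/mol.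

Two further levels remain. The calculation finds a barrier in electronic energy above the reactant at its lowest located minimum at PBE0-D3(BJ)/def2-TZVP//B3LYP-D3(BJ)/def2-SVP in the gas phase that comes to 15.4 kcal/mol. For this pair, going from B3LYP-D3(BJ)/def2-SVP to PBE0-D3(BJ)/def2-TZVP//B3LYP-D3(BJ)/def2-SVP, in electronic energy in the gas phase, moves the barrier, counted from the reactant at its lowest located minimum, by 0.9 kcal/mol, which counts as about the same. The closing single point has a barrier in electronic energy above the reactant at its lowest located minimum at ωB97M-V/def2-TZVP//B3LYP-D3(BJ)/def2-SVP in the gas phase that comes to 18.9 kcal/mol. In this case going from B3LYP-D3(BJ)/def2-SVP to ωB97M-V/def2-TZVP//B3LYP-D3(BJ)/def2-SVP, in electronic energy in the gas phase, raises the barrier, counted from the reactant at its lowest located minimum, by 4.5 kcal/mol.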